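`Fc1cc(F)cc([C:8]2=[CH:4][CH2:9][CH2:7]2)c1`

Four bonds have to change, C9-C7, C9-C4, C8-C7 and C4-C8, and all four belong to the one small carbon ring on the left of this reaction: `Fc1cc(F)cc([C:8]2=[CH:4][CH2:9][CH2:7]2)c1>>Fc1cc(F)cc([C:8]([CH:4]=[CH2:9])=[CH2:7])c1`. The left side carries a cyclobutene, a four-membered carbon ring with one double bond. That double bond joins C8 and C4. C8 holds the aryl group, a benzene ring with two fluorine atoms, each meta to the point of attachment. C4 holds one hydrogen. C9 and C7 are methylene carbons, bonded to each other, with C9 also bonded to C4 and C7 also bonded to C8.

Now read across the arrow. C9-C7 breaks, and it is the one bond on the list that does. C9-C4 rises to a double bond. C8-C7 rises to a double bond. C4-C8 drops to a single bond. Drawn with curved arrows, the electron pair of C9-C7 ends up between C8 and C7, and the second pair of the ring double bond ends up between C4 and C9. The ring is gone, and an open chain of four carbons stands in its place, running C7, C8, C4, C9, with a methylene group at each end. The product is a diene, and its two double bonds, C8-C7 and C9-C4, are joined through the single bond C4-C8. The aryl group stands on an inner carbon of that chain. Every hydrogen stays on its carbon: two on C7, two on C9, one on C4. Reactant and product are isomers, so no partner enters and nothing leaves; the whole event happens inside one molecule. How high is the pass for opening this ring?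

Each number in a solvent rests on single points at the gas-phase geometries, in electronic energy at B3LYP-D3(BJ)/def2-SVP, and is set against the gas phase; the barrier is counted from the minimum at the reactant end of the path; up to 0.5 kcal/mol counts as about the same. For the opening of this ring the calculation gives a barrier of 35.5 kcal/mol in the gas phase. The conductor-like model lowers the barrier by 0.1 kcal/mol in acetonitrile and lowers it by 0.1 kcal/mol in toluene: both count as about the same as in the gas phase. C8 keeps its aryl group on both sides of the arrow. SMD raises the barrier by 0.8 kcal/mol in acetonitrile and raises it by 1.0 kcal/mol in toluene. Between the conductor-like model and SMD the barrier differs most for toluene: by 1.1 kcal/mol, SMD's being the higher. Charges are IAO charges. The labelled atoms are the ring carbons as drawn, C8 with the aryl group, C4 with its one hydrogen, and the methylene carbons C9 and C7; at them C9-C7 breaks, C9-C4 and C8-C7 rise to double bonds, and C4-C8 drops to a single bond. The labelled atoms bear about as much charge, whatever its sign, at the transition state as at the reactant end of the path. Take 100 steps computed alike whose labelled atoms bear about as much charge, signs aside, at the transition state: acetonitrile in the conductor-like model lowers the barrier in 48 of them, leaves it about the same in 35 and raises it in 17; this step is among the 35 with about the same barrier; in SMD acetonitrile raises this step's barrier.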